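Read the reacting atoms off the drawing, `[Cl:3][C:7][Cl:5].Fc1cccc([C:4]#[C:1]c2ccccc2)c1>>Fc1cccc([C:4]2=[C:1](c3ccccc3)[C@:7]2([Cl:3])[Cl:5])c1`: C7 carries two chlorines, Cl3 and Cl5; C1 carries a plain phenyl ring; and C4 carries a phenyl ring with a fluorine meta to the alkyne.

The step drawn here, read from left to right, is an addition of a singlet carbene to an alkyne (a cyclopropene forms).

How many molecules do you count on each side? Two on the left and one on the right. The smaller molecule on the left is dichlorocarbene, a single carbon with no hydrogen and just two bonds. The larger is a diarylalkyne, and its C4-C1 is a triple bond. On the right stands one molecule, a cyclopropene bearing both aryl rings and both chlorines.

What is new on the product side? C7-C4 forms and C7-C1 forms, two new bonds in the same step, and both start from the one carbon of the smaller molecule. You can count its bonds: C7 has two on the left and four on the right.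

And what is gone? Look at the drawing for a bond that breaks outright, and you find none, which means that no atom leaves either molecule. What has gone is one of the three bonds between C4 and C1: that pair is drawn as a triple bond on the left and as a double bond on the right.

The product holds one new ring, of three carbons, and the double bond lies inside it.

Everything here is at B3LYP-D3(BJ)/def2-SVP in the gas phase, the geometries and harmonic frequencies too; both reaction energies are taken between the separate, relaxed molecules of the two sides, the reactant side's energy being taken off the product side's; throughout this class two molecules become one. The electronic reaction energy of this step, -75.9 kcal/mol, becomes -72.5 kcal/mol with zero-point energy: the correction amounts to +3.4 kcal/mol. Zero-point energy is what vibrations hold even at absolute zero; where two molecules join, part of their translation and rotation turns into new vibrations, which add to the product side's zero-point energy. Taking every class together, over 22,029 computed steps in which two molecules become one, none larger than 28 non-hydrogen atoms, the median of the corrections is +4.5 kcal/mol and four in five fall between +3.4 kcal/mol and +5.6 kcal/mol; a step of an unknown class can go by this: add 4.5 kcal/mol to its electronic reaction energy, give or take 1.1 kcal/mol. That count is mostly of cycloadditions, though, and a whole class of any kind can lie outside its margin. Narrowed to this class (239 counted steps) the median correction is +3.7 kcal/mol and four in five fall between +3.4 kcal/mol and +3.9 kcal/mol; the step told here stands at the lower end of that range. To estimate the reaction energy with zero-point energy of a further step of this class, add 3.7 kcal/mol to its electronic reaction energy and allow 0.3 kcal/mol (how far that range reaches from its median); the two margins come from how far the corrections scatter; the error of the level itself is in neither. Worked on this step, the rule by the count of molecules gives -71.4 kcal/mol; computed: -72.5 kcal/mol; 1.1 kcal/mol apart, inside the count's margin of 1.1 kcal/mol. The class's rule on this step: -75.9 kcal/mol plus 3.7 kcal/mol gives -72.2 kcal/mol, 0.3 kcal/mol from the computed -72.5 kcal/mol, inside the class's margin of 0.3 kcal/mol; the nearer estimate is the class's.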